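Notes to self on this step, `C[O:9][C:1](=O)/[C:6](N)=[N:5]/N>>C[O:9][N:5](N)[C:6](N)=[C:1]=O`. Start with what sits where. C1 is the ester carbon: it carries its own carbonyl oxygen, the methoxy oxygen O9, and C6. C6 carries an amino group and is doubly bonded to N5. N5 in turn carries a second amino group. So the chain O9, C1, C6, N5 is a run of four linked atoms, with the methyl group hanging on O9.

Reading across to the product `C[O:9][N:5](N)[C:6](N)=[C:1]=O`: the methoxy group has moved. O9-N5 forms, and C1-O9 breaks. As drawn, C6-N5 drops to a single bond, and C1-C6 rises to a double bond, which leaves C1 with two double bonds, one to C6 and one to its oxygen. At the saddle point the reacting atoms O9, C1, C6 and N5 form a ring of four atoms. Nothing else in the molecule changes its connections; the methyl group and both amino groups stay on the atoms that bear them.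

One bookkeeping point before any energy. The saddle point and the minima on both sides of it come from one optimisation level, and the other levels are single points on those structures. For the convention, the level is B3LYP-D3(BJ)/def2-SVP in the gas phase and the energies are given in electronic energy, unless something else is named; a barrier is counted from the minimum at the reactant end of the path.

Questions to keep in view. How high is the climb for a methoxy shift through this ring? How much does the number move when the dispersion term is left out, and how much when the level is changed altogether?

Barriers, taking the levels in turn: the barrier in electronic energy above the minimum at the reactant end of the path in the gas phase, always with the saddle point and the minima on both sides as optimised at B3LYP-D3(BJ)/def2-SVP, comes to 83.3 kcal/mol at B3LYP-D3(BJ)/def2-SVP, 83.5 kcal/mol at B3LYP/def2-SVP and 85.1 kcal/mol at ωB97M-V/def2-TZVP.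

Now the other side of the step. How does the product minimum lie relative to the reactant minimum? At the geometry's own level the calculation finds a reaction energy in electronic energy between the minima at the two ends of the path at B3LYP-D3(BJ)/def2-SVP in the gas phase that comes to 80.8 kcal/mol. The same functional with the dispersion term taken out yields a reaction energy in electronic energy between the minima at the two ends of the path at B3LYP/def2-SVP//B3LYP-D3(BJ)/def2-SVP in the gas phase that comes to 81.1 kcal/mol. The third level has a reaction energy in electronic energy between the minima at the two ends of the path at ωB97M-V/def2-TZVP//B3LYP-D3(BJ)/def2-SVP in the gas phase that comes to 78.9 kcal/mol.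

Then the shifts of the barrier against the geometry's own level, same order. On the dispersion term, at B3LYP-D3(BJ)/def2-SVP, in electronic energy, the D3(BJ) dispersion term moves the barrier, counted from the minimum at the reactant end of the path, by 0.2 kcal/mol, which counts as about the same. For the third level, going from B3LYP-D3(BJ)/def2-SVP to ωB97M-V/def2-TZVP//B3LYP-D3(BJ)/def2-SVP, in electronic energy in the gas phase, raises the barrier, counted from the minimum at the reactant end of the path, by 1.8 kcal/mol.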